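I have two molecules in front of me. Partner A is `O=C([C:1]#[N+:8][S-:2])C(F)(F)F`, which bears C1, S2 and N8, and partner B is `[O:3]=[CH:7]c1ncco1`, which bears O3 and C7. I begin with their frontier orbitals. Partner A has the HOMO of partner A at -7.2 eV at B3LYP-D3(BJ)/def2-SVP and the LUMO of partner A at -3.6 eV at B3LYP-D3(BJ)/def2-SVP. Partner B has the HOMO of partner B at -7.5 eV at B3LYP-D3(BJ)/def2-SVP and the LUMO of partner B at -2.3 eV at B3LYP-D3(BJ)/def2-SVP. Which pairing of a filled orbital with an empty one has the smaller gap? The gap from the HOMO of partner B to the LUMO of partner A at B3LYP-D3(BJ)/def2-SVP, 3.9 eV, is smaller than the gap from the HOMO of partner A to the LUMO of partner B at B3LYP-D3(BJ)/def2-SVP, 4.8 eV.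

Now I write down the step: `O=C(C(F)(F)F)[C:1]#[N+:8][S-:2].c1coc([CH:7]=[O:3])n1>>O=C(C(F)(F)F)[C:1]1=[N:8][S:2][O:3][C@@H:7]1c1ncco1`. The step drawn here, read from left to right, is a 1,3-dipolar cycloaddition of a nitrile sulfide to a carbonyl group. This way round is computed here as a rival to the other one; whether partners of these two kinds take it in an experiment is not said here.

I read the structures next. In partner A, C1 is triple-bonded to N8, and S2 hangs on N8. N8 bears a formal plus charge and S2 a formal minus charge. C1 also carries a carbonyl group, and that group bears the trifluoromethyl group. In partner B, C7 is the aldehyde carbon, double-bonded to O3 and attached to the five-membered ring. Two bonds form: C1-C7 and S2-O3. No bond breaks. C1-N8 drops from a triple to a double bond. C7-O3 drops to a single bond. The product holds a new five-membered ring.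

That leaves me with questions. How long are the new bonds at the saddle point? How far has each come? Which way does charge move? How high is the climb, and where does it end?

I go to the saddle point, which has a single imaginary frequency of 431i cm-1. Which new bond carries that motion? Of the stretching of the two forming bonds in the imaginary mode, C1-C7 makes up 82%. The optimised structure shows lengths of 1.97 Å for C1-C7 and 2.42 Å for S2-O3 at the transition state. The closed ring has a C1-C7 distance of 1.53 Å at the product end of the path and an S2-O3 distance of 1.71 Å.

Distances alone leave me short, so I turn to bond orders. The charges are IAO charges and the bond orders are of Wiberg's kind, in the IAO basis, at B3LYP-D3(BJ)/def2-SVP. C1-C7 has covered 45% of the way to its product bond order at the transition state, and S2-O3 has covered 34% of the way to its product bond order. The two drawn multiple bonds stand at C1-N8 with a bond order of 1.92 and C7-O3 with a bond order of 1.50. I place the saddle point on the path: the transition state is early, and the path runs in one stage.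

Now the charge. Partner A has given up 0.17 e of charge at the transition state, and partner B has taken up 0.17 e of charge at the transition state.

Next comes the height. Barriers are counted from the complex of the two partners; unless something else is named they are given in electronic energy, in the gas phase, at ωB97X-D/def2-TZVP//B3LYP-D3(BJ)/def2-SVP. The calculation gives a 19.7 kcal/mol barrier in electronic energy above the complex of the two partners at ωB97X-D/def2-TZVP//B3LYP-D3(BJ)/def2-SVP in the gas phase.

What does it cost to bend each partner into shape, and what comes back from their contact? The 22.2 kcal/mol of electronic energy to distort partner A, the 10.5 kcal/mol of electronic energy to distort partner B and the electronic interaction energy of -21.1 kcal/mol between them add up to the barrier of 11.6 kcal/mol in electronic energy above the separated molecules at B3LYP-D3(BJ)/def2-SVP in the gas phase.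

One thing remains: where does the step end? Closing the ring comes with a reaction energy of -25.6 kcal/mol in electronic energy between the minima at the two ends of the path at ωB97X-D/def2-TZVP//B3LYP-D3(BJ)/def2-SVP in the gas phase.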